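Which bonds have to be made and broken in `CCO[C:9](=[CH2:8])[CH2:6][Se@:2](C)=[O:1]>>CCO[C:9]([CH2:8][O:1][Se:2]C)=[CH2:6]`? You have to make C8-O1, and you have to break C6-Se2. The step drawn here, read from left to right, is a [2,3]-sigmatropic rearrangement of an allylic sulfoxide or selenoxide (the Mislow-Evans type).

Look at the left-hand side with me, `[CH2:8]=[C:9]([CH2:6][Se@:2](C)=[O:1])OCC`. What is this molecule? It is a chain of three carbons with selenium on one end. C8 is a terminal methylene, joined by a double bond to C9. C9 carries an ethoxy group through that group's oxygen, and it is also bonded to C6. C6 is a methylene standing between C9 and Se2. And what does the selenium carry? Se2 bears a methyl group and O1, drawn with a double bond, and it is written with a defined configuration. You have two oxygens in this molecule, so keep them apart: O1 on selenium is the one with a label, and the ethoxy oxygen on C9 has no bond that changes. The ethyl group and the methyl group have none either.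

Beyond the two bonds you started with, three more change their order, which makes five bonds to watch. At the saddle point the reacting atoms form a ring of five atoms: C8, C9, C6, Se2 and O1. What is new on the right, in `[CH2:6]=[C:9]([CH2:8][O:1][Se:2]C)OCC`? C9-C6 rises to a double bond, C8-C9 drops to a single bond, and Se2-O1 drops to a single bond. C6 is now the terminal methylene, C8 bears O1, and Se2 bears just O1 and its methyl group.

Counted from the reactant at its lowest located minimum: electronic energies, gas phase, geometries from B3LYP-D3(BJ)/def2-SVP throughout. From B3LYP-D3(BJ)/def2-SVP to B3LYP-D3(BJ)/def2-TZVP this step's barrier goes from 13.6 kcal/mol to 16.2 kcal/mol: by +2.6 kcal/mol. In its class, 114 steps computed alike, the same change comes to +5.9 kcal/mol in the median and to between +2.4 kcal/mol and +7.3 kcal/mol in eight of ten: this step lies inside that span. A next step of this class computed alike: its barrier at B3LYP-D3(BJ)/def2-SVP plus the class's median, give or take 3.5 kcal/mol, is what to expect at B3LYP-D3(BJ)/def2-TZVP: it held in eight of ten or more of these steps. For this step the sum is 19.5 kcal/mol and the barrier at B3LYP-D3(BJ)/def2-TZVP 16.2 kcal/mol: 3.3 kcal/mol apart, within the allowance; taken as it is, the barrier at B3LYP-D3(BJ)/def2-SVP misses that at B3LYP-D3(BJ)/def2-TZVP by 2.6 kcal/mol; this step is one of the 114 steps counted.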